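Student: How far does the barrier of a single step differ from one level of theory to another?

Tutor: Let us take one step and begin with its structures: `Clc1cc[n:6]cc1.FC(F)(F)[C:4](=[O:3])[O:5][OH:1]>>Clc1cc[n+:6]([O-:1])cc1.FC(F)(F)[C:4]([OH:3])=[O:5]`. In the ring, N6 carries no substituent and has a ring carbon on either side, and the chlorine stands on the ring carbon opposite N6. In the other molecule, C4 carries the trifluoromethyl group, a double bond to O3 and a single bond to O5; O5 is bonded to O1, and O1 bears H1. Comparing the two sides, two bonds form, N6-O1 and H1-O3, and two break, O1-H1 and O1-O5. C4-O3 drops to a single bond and O5-C4 rises to a double bond.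

As drawn, from left to right, this step is an oxidation of a pyridine at nitrogen to its N-oxide by a peracid.

The saddle point and the minima on both sides were optimised at B3LYP-D3(BJ)/def2-SVP, and every other level is a single point on those geometries. That leaves three open questions. Which way does each shift of the barrier go, and by how much? How high is the barrier at each level? What does the reaction energy come to at each level? Here the level is B3LYP-D3(BJ)/def2-SVP in the gas phase, energies are told in electronic energy and a barrier is measured from the separated molecules, save where something else is named.

Begin with a change of functional on the same basis set: set against B3LYP-D3(BJ)/def2-SVP, PBE0-D3(BJ)/def2-SVP//B3LYP-D3(BJ)/def2-SVP raises the barrier, counted from the separated molecules, by 3.6 kcal/mol; both barriers are in electronic energy in the gas phase. Next comes another functional with another basis set: set against B3LYP-D3(BJ)/def2-SVP, ωB97X-D/6-311+G(d,p)//B3LYP-D3(BJ)/def2-SVP raises the barrier, counted from the separated molecules, by 6.1 kcal/mol; both barriers are in electronic energy in the gas phase. That functional on the basis set of the geometry brings the next shift: set against B3LYP-D3(BJ)/def2-SVP, ωB97X-D/def2-SVP//B3LYP-D3(BJ)/def2-SVP raises the barrier, counted from the separated molecules, by 8.2 kcal/mol; both barriers are in electronic energy in the gas phase. With the same functional on the remaining basis set, set against B3LYP-D3(BJ)/def2-SVP, ωB97X-D/def2-TZVP//B3LYP-D3(BJ)/def2-SVP raises the barrier, counted from the separated molecules, by 9.9 kcal/mol; both barriers are in electronic energy in the gas phase.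

With the shifts told, the barriers themselves remain: the barrier in electronic energy above the separated molecules in the gas phase, always with the saddle point and the minima on both sides as optimised at B3LYP-D3(BJ)/def2-SVP, comes to 5.2 kcal/mol at B3LYP-D3(BJ)/def2-SVP, 6.2 kcal/mol at B3LYP-D3(BJ)/def2-TZVP, 8.8 kcal/mol at PBE0-D3(BJ)/def2-SVP, 11.3 kcal/mol at ωB97X-D/6-311+G(d,p), 13.4 kcal/mol at ωB97X-D/def2-SVP and 15.1 kcal/mol at ωB97X-D/def2-TZVP.

Now the reaction energies, level by level. The step comes with a -27.8 kcal/mol reaction energy in electronic energy between the separate, relaxed molecules of the two sides at B3LYP-D3(BJ)/def2-SVP in the gas phase, and with a -26.8 kcal/mol reaction energy in electronic energy between the separate, relaxed molecules of the two sides at B3LYP-D3(BJ)/def2-TZVP//B3LYP-D3(BJ)/def2-SVP in the gas phase. Next in line stand a -29.8 kcal/mol reaction energy in electronic energy between the separate, relaxed molecules of the two sides at PBE0-D3(BJ)/def2-SVP//B3LYP-D3(BJ)/def2-SVP in the gas phase and a -28.2 kcal/mol reaction energy in electronic energy between the separate, relaxed molecules of the two sides at ωB97X-D/6-311+G(d,p)//B3LYP-D3(BJ)/def2-SVP in the gas phase. Closing the series are a -28.0 kcal/mol reaction energy in electronic energy between the separate, relaxed molecules of the two sides at ωB97X-D/def2-SVP//B3LYP-D3(BJ)/def2-SVP in the gas phase and a -26.7 kcal/mol reaction energy in electronic energy between the separate, relaxed molecules of the two sides at ωB97X-D/def2-TZVP//B3LYP-D3(BJ)/def2-SVP in the gas phase.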